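Start with what sits on the reacting atoms in `c1n[cH:8][n:1][n:7][cH:4]1.C1CC1[C:9]#[CH:2]>>c1n[cH:8][c:9](C2CC2)[cH:2][cH:4]1.[N:7]#[N:1]`: C9 of the alkyne carries a cyclopropyl group, and C2, at the other end of the triple bond, carries a hydrogen. On the ring partner, C4 and C8 each carry a hydrogen as well.

The step drawn here, read from left to right, is a Diels-Alder reaction of a triazine or pyridazine with an alkyne in which dinitrogen leaves in the same kinetic step. From the saddle point the path followed at this level leads down to the aromatic ring and dinitrogen and passes the bicyclic adduct's geometry without stopping at a minimum.

The ring partner on the left is a six-membered aromatic ring with three nitrogens, a triazine. N1 and N7 are neighbours in it. C8 stands between N1 and the third ring nitrogen, which has no label, and C4 stands between N7 and an unlabelled ring carbon. The other molecule on the left is cyclopropylacetylene. On the right stand a pyridine with a cyclopropyl group on C9, and dinitrogen, made up of N7 and N1. Two bonds are new on the product side, C4-C2 and C8-C9, and two are gone, C4-N7 and N1-C8. N7-N1, a ring bond of the triazine, is the triple bond of dinitrogen. C2-C9, the triple bond of the alkyne, is a ring bond of the pyridine. The pyridine nitrogen is the unlabelled nitrogen of the triazine, and C8 separates it from the cyclopropyl-bearing C9.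

The energies are electronic, in the gas phase; only the level of the energy changes: the geometries are those of B3LYP-D3(BJ)/def2-SVP; by reaction energy is meant the difference between the separate, relaxed molecules of the two sides. The reaction energy of this step is -98.9 kcal/mol at B3LYP-D3(BJ)/def2-SVP, -97.7 kcal/mol at B3LYP-D3(BJ)/def2-TZVP: a shift of +1.2 kcal/mol. Over 156 counted steps of this class, the median shift is +1.0 kcal/mol, with eight of ten between 0.0 kcal/mol and +1.7 kcal/mol; this step is among those counted and lies inside that span. As to a further step of the class, add 1.0 kcal/mol to its reaction energy at B3LYP-D3(BJ)/def2-SVP to estimate the one at B3LYP-D3(BJ)/def2-TZVP, with a margin of 1.0 kcal/mol (how far the span above reaches from its median); that margin is on the change of level alone. This step by the rule: -98.9 kcal/mol plus 1.0 kcal/mol comes to -97.9 kcal/mol; the value computed at B3LYP-D3(BJ)/def2-TZVP is -97.7 kcal/mol; 0.2 kcal/mol apart, inside the margin.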